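How high is the barrier of the following step, and what does that number depend on? In `C[C:2](C(F)(F)F)=[CH2:4].FC(F)(F)[C:1](=[O:10])[O:8][OH:5]>>C[C@:2]1(C(F)(F)F)[CH2:4][O:5]1.FC(F)(F)[C:1]([OH:10])=[O:8]`, the alkene carbon C2 carries a methyl group and a trifluoromethyl group, and C4 is a methylene end. The peroxy oxygen O5 bears H5 and is joined through O8 to C1, which carries a trifluoromethyl group and the carbonyl oxygen O10. C4-O5, C2-O5 and H5-O10 are the bonds that form, and O5-H5 and O5-O8 are the bonds that break.

As drawn, from left to right, this step is an epoxidation of an alkene by a peracid (the Prilezhaev reaction).

From the structures one would expect two opposing pulls on the barrier. The forecaster reasoned that the trifluoromethyl group on C1 should make O5 strongly electrophilic and the departing fragment an excellent leaving group. The forecaster argued that the methyl group on C2 should stabilise developing positive character and that the trifluoromethyl group there should make the double bond a poorer nucleophile. It concluded that this withdrawal should roughly cancel the activation by the strong peracid. For the overall energy, the forecaster reasoned that the step should exchange a weak oxygen-oxygen bond, a carbon-carbon pi bond and the peracid's oxygen-hydrogen bond for two strong carbon-oxygen sigma bonds and a strong oxygen-hydrogen bond. The forecaster expected the epoxide ring and the trifluoromethyl group on its carbon to take back part of that gain.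

For the energies that follow, unless something else is named, an energy here is an electronic energy at ωB97M-V/def2-TZVP on geometries from B3LYP-D3(BJ)/def2-SVP in the gas phase, and a barrier is counted from the separated molecules. The calculation gives a 21.8 kcal/mol barrier in electronic energy above the separated molecules at ωB97M-V/def2-TZVP//B3LYP-D3(BJ)/def2-SVP in the gas phase. The blind forecast of 14.0 kcal/mol for the barrier in electronic energy above the separated molecules at ωB97M-V/def2-TZVP//B3LYP-D3(BJ)/def2-SVP in the gas phase came out 7.8 kcal/mol too low.

The next kinds of energy stand on the same saddle point. The first correction brings a 21.4 kcal/mol barrier in electronic energy with zero-point energy above the separated molecules at ωB97M-V/def2-TZVP//B3LYP-D3(BJ)/def2-SVP in the gas phase. Next on the ladder comes a 21.4 kcal/mol barrier in enthalpy above the separated molecules at ωB97M-V/def2-TZVP//B3LYP-D3(BJ)/def2-SVP in the gas phase. The step to free energy brings a 32.7 kcal/mol barrier in free energy (harmonic, 1 atm) above the separated molecules at ωB97M-V/def2-TZVP//B3LYP-D3(BJ)/def2-SVP in the gas phase. A second treatment of the vibrations yields a 34.4 kcal/mol barrier in free energy (low modes after Grimme, 1 atm) above the separated molecules at ωB97M-V/def2-TZVP//B3LYP-D3(BJ)/def2-SVP in the gas phase.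

The standard state of a free energy for a dissolved species is the fixed reference concentration to which that species is referred, in place of a fixed reference pressure of a gas. On that reference, the harmonic treatment yields a 30.8 kcal/mol barrier in free energy (harmonic, 1 M) above the separated molecules at ωB97M-V/def2-TZVP//B3LYP-D3(BJ)/def2-SVP in the gas phase. The treatment of the low modes there brings a 32.5 kcal/mol barrier in free energy (low modes after Grimme, 1 M) above the separated molecules at ωB97M-V/def2-TZVP//B3LYP-D3(BJ)/def2-SVP in the gas phase.

Last comes where the step leads. The path has a reaction energy of -57.1 kcal/mol in electronic energy between the minima at the two ends of the path at ωB97M-V/def2-TZVP//B3LYP-D3(BJ)/def2-SVP in the gas phase. The same path carries a reaction energy of -57.4 kcal/mol in electronic energy between the minima at the two ends of the path at B3LYP-D3(BJ)/def2-SVP in the gas phase. The products show a reaction energy of -53.0 kcal/mol in electronic energy between the separate, relaxed molecules of the two sides at ωB97M-V/def2-TZVP//B3LYP-D3(BJ)/def2-SVP in the gas phase. The blind forecast of -58.0 kcal/mol for the reaction energy in electronic energy between the separate, relaxed molecules of the two sides at ωB97M-V/def2-TZVP//B3LYP-D3(BJ)/def2-SVP in the gas phase came out 5.0 kcal/mol too low.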